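`c1ccc([C:9]#[N+:3][S-:2])cc1.COC(=O)CC[C:7]#[CH:5]>>COC(=O)CC[c:7]1[c:9](-c2ccccc2)[n:3][s:2][cH:5]1`

`c1ccc([C:9]#[N+:3][S-:2])cc1.COC(=O)OC[C:7]#[CH:5]>>COC(=O)OC[c:7]1[c:9](-c2ccccc2)[n:3][s:2][cH:5]1`

The pair shown is made of two reactions of a single class: each time, from left to right as drawn, a 1,3-dipolar cycloaddition of a nitrile sulfide to an alkyne.

The (methoxycarbonyl)methyl member and the methoxycarbonyloxy member start from the same nitrile sulfide, and in each the partner is an alkyne with a hydrogen on C5 and a methylene carbon on C7. Each left-hand side is two separate molecules. Each right-hand side is one molecule, an isothiazole, with a five-membered ring of one sulfur, one nitrogen and three carbons. The bond changes between the two sides are the same in both members. The right-hand side has two bonds that the left-hand side lacks: C9-C7 and S2-C5. C9-N3 and C7-C5 are drawn as triple bonds on the left-hand side, and those triple bonds are gone on the right-hand side, where both atom pairs are joined within the ring.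

The one changed group hangs on the methylene carbon attached to C7. In the (methoxycarbonyl)methyl member, that group is another methylene joined to the carbonyl carbon of a methyl ester. In the methoxycarbonyloxy member, it is an oxygen joined to the carbonyl carbon of a methyl carbonate. On both sides of both reactions, the group stands one atom away from C7, on an atom whose bonds stay as drawn.

The four reaction energies are computed at B3LYP-D3(BJ)/def2-SVP for the gas phase; a difference of 1.0 kcal/mol or less is too close to call; above that, the lower reaction energy is the more negative or less positive one; right-hand side less left-hand side, taken between the separate, relaxed molecules of the two sides: that is either member's reaction energy; neither kind of energy has structures of its own: structures and harmonic frequencies are those of B3LYP-D3(BJ)/def2-SVP; in the free energies the temperature is 298.15 K and each molecule is an ideal gas at 1 atm; a product that is one molecule has less free motion than the two reactants had, and only the free energy counts that loss of entropy.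

For the reaction energy in electronic energy the calculation returns -78.6 kcal/mol for the (methoxycarbonyl)methyl member and -83.5 kcal/mol for the methoxycarbonyloxy member: a difference of 4.9 kcal/mol, and the methoxycarbonyloxy member lies lower.

In free energy, -58.9 kcal/mol is computed as the reaction energy of the (methoxycarbonyl)methyl member, -64.7 kcal/mol as that of the methoxycarbonyloxy member; the difference comes to 5.8 kcal/mol, and the lower value belongs to the methoxycarbonyloxy member.

Run the methoxycarbonyloxy member's reaction forwards and the (methoxycarbonyl)methyl member's backwards, on paper: the energy of that exchange is the methoxycarbonyloxy member's reaction energy less the (methoxycarbonyl)methyl member's.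

From electronic energy to free energy, +19.7 kcal/mol is the shift of the (methoxycarbonyl)methyl member's reaction energy and +18.8 kcal/mol that of the methoxycarbonyloxy member's; the difference reads -4.9 kcal/mol in electronic energy and -5.8 kcal/mol in free energy and so changes by 0.9 kcal/mol.

The count for this class covers 434 pairs built from 325 reactions: the median shift of a reaction energy is 17.2 kcal/mol in size, the median change of a difference 0.4 kcal/mol; eight in ten differences change by 0.9 kcal/mol or less; 229 pairs can be ranked in electronic energy, and in free energy the ranking is unchanged in 205, reversed in none and lost, as too close, in 24; this pair is one of the pairs counted for the class.

If a further pair from the class is to be judged, estimate the difference in free energy by the one in electronic energy; eight times out of ten the two lie within 0.9 kcal/mol; the ranking is kept in 205 of 229 ranked pairs; a difference changes by 0.4 kcal/mol in the median, a reaction energy on its own shifts by 17.2 kcal/mol: at least twice as much; whether the harmonic treatment is right in itself, these counts do not say.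

This pair: a change of 0.9 kcal/mol in the difference, within the 0.9 kcal/mol that covers eight pairs in ten; the ranking is the same both times: the methoxycarbonyloxy member lies lower in electronic energy and in free energy.

How often such an estimate holds was counted on some computed cases of the class; for further cases it may hold less often.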